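Notes to self on this transfer step, starting at the reactant end, where every bond is still as drawn. The two partners are `C=C[CH:1]=[O:8]` and `C[CH2:6][CH2:4][OH:5]`. The aldehyde has its carbonyl carbon C1 double-bonded to O8, with a vinyl group on C1. The alcohol is a chain: the hydroxyl H5 on O5, O5 on C4, C4 on C6, and C6 carries the terminal methyl group.

The products are `[O:5]=[CH2:4]` and `C=C[CH:1]([OH:8])[CH2:6]C`. Reading the two sides against each other gives the bookkeeping. C6-C1 forms, which hands the ethyl group over to the carbonyl carbon. H5-O8 forms, which turns the carbonyl oxygen into a hydroxyl group. C4-C6 breaks and O5-H5 breaks, which cuts the alcohol apart. C4-O5 rises to a double bond. C1-O8 drops to a single bond. Walking round the reacting atoms C1, O8, H5, O5, C4, C6 and back to C1, I get a ring of six atoms at the transition state.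

Questions to carry along the path. Where does the transition state lie? Do the four bonds made and broken change in one go, or is there a stop on the way? At the top, how does the hydrogen transfer stand against the carbon transfer? How high is the barrier?

Conventions, so I can read this again later: by bond order is meant the Wiberg bond order in the IAO basis, by charge the IAO charge. And for energies: unless something else is named, an energy here is an electronic energy at B3LYP-D3(BJ)/def2-SVP in the gas phase, and a barrier is counted from the complex of the two partners.

The opening stop is on the reactant side of the climb, where the things to look at are the gap from C6 to C1 and the position of H5 between its two oxygens: 26% into the stretch of the path in which the bonds change, the electronic energy at B3LYP-D3(BJ)/def2-SVP in the gas phase stands at 52.1 kcal/mol above the complex of the two partners; C6-C1 is 2.44 Å long (bond order 0.09), H5-O8 is 1.46 Å long (0.18), C4-C6 is 1.97 Å long (0.81), O5-H5 is 1.00 Å long (0.69).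

Next thing to locate is the top itself. In the calculation, the transition state comes at 48% of the stretch of the path in which the bonds change, and judged by how far the bond changes have come, the transition state is central. As for the shape of the whole route, the path runs in one stage.

How do the bonds compare at the top? For the two bonds to the hydrogen, at the transition state, O5-H5 and H5-O8 are about equally far along. For the new carbon-carbon bond against the hydrogen's arrival on O8, at the transition state, C6-C1 is less advanced than H5-O8. Against the old carbon-carbon bond, at the transition state, C6-C1 is less advanced than C4-C6.

Now the height. The computed path has a 72.6 kcal/mol barrier in electronic energy above the complex of the two partners at B3LYP-D3(BJ)/def2-SVP in the gas phase. The single-point refinement on the same geometry comes out as a 78.4 kcal/mol barrier in electronic energy above the complex of the two partners at ωB97M-V/def2-TZVP//B3LYP-D3(BJ)/def2-SVP in the gas phase.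

The closing stop is at the product end, where I want to check the distance from the departing C4 to C6, the length of the new link from C6 to C1, and where H5 sits: 98% into the stretch of the path in which the bonds change, the electronic energy at B3LYP-D3(BJ)/def2-SVP in the gas phase stands at 37.2 kcal/mol above the complex of the two partners; C6-C1 is 1.72 Å long (bond order 0.91), H5-O8 is 0.98 Å long (0.78), C4-C6 is 2.57 Å long (0.04), O5-H5 is 1.67 Å long (0.09).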